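`CC(C)/[CH:9]=[S+:2]/[O-:3].C[C:7](c1ccco1)=[CH2:4]>>CC(C)[C@@H:9]1[S:2][O:3][C@:7](C)(c2ccco2)[CH2:4]1`

`CC(C)/[CH:9]=[S+:2]/[O-:3].C[C:7](C1CC1)=[CH2:4]>>CC(C)[C@@H:9]1[S:2][O:3][C@:7](C)(C2CC2)[CH2:4]1`

As drawn, from left to right, either reaction is a 1,3-dipolar cycloaddition of a sulfine (a thiocarbonyl oxide) to an alkene.

One swap separates the two: the group on C7 is a 2-furyl group in the 2-furyl member and a cyclopropyl group in the cyclopropyl member. The rest of the drawing is common to both. The sulfine is the same molecule in each: C9 carries an isopropyl group and a hydrogen and is double-bonded to S2, with a formal plus on S2 and a formal minus on O3. The alkene has a methylene end, C4, double-bonded to C7, and C7 also carries a methyl group. The 2-furyl group is a five-membered ring of four carbons and one oxygen, attached through the carbon beside that oxygen. The cyclopropyl group is a three-membered carbon ring. Two bonds form: C9-C4 and O3-C7. No bond is drawn as breaking; C9-S2 drops to a single bond, and C4-C7 drops to a single bond. The changed group sits directly on C7, an atom that gains a bond to O3. Each product is a neutral five-membered ring running S2, O3, C7, C4, C9 and back to S2. In it, C7 holds the methyl group and the changed group, C9 holds the isopropyl group, and C4 is a ring methylene; C7 and C9 are drawn as defined stereocentres.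

No structure is optimised anew for either level: the geometries are those of B3LYP-D3(BJ)/def2-SVP; electronic energy and the gas phase apply to every barrier here; which barrier is the lower is said only for gaps over 1.0 kcal/mol; for either member a barrier is the height above the separated molecules.

The barriers at M06-2X/def2-TZVP are 11.9 kcal/mol for the 2-furyl member and 15.9 kcal/mol for the cyclopropyl member: the 2-furyl member has the lower barrier, by 4.0 kcal/mol.

At ωB97M-V/def2-TZVP one finds a barrier of 12.8 kcal/mol for the 2-furyl member and of 16.3 kcal/mol for the cyclopropyl member: the two lie 3.5 kcal/mol apart, and the 2-furyl member has the lower barrier.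

Going from M06-2X/def2-TZVP to ωB97M-V/def2-TZVP, the barrier of the 2-furyl member moves by +0.9 kcal/mol, that of the cyclopropyl member by +0.4 kcal/mol; the gap between the two, counted as the cyclopropyl member's barrier less the 2-furyl member's, changes from +4.0 kcal/mol to +3.5 kcal/mol, by 0.5 kcal/mol.

Among 481 counted pairs that 378 reactions of the class form, the median size of a barrier's move is 0.3 kcal/mol, that of a gap's move 0.2 kcal/mol; 0.4 kcal/mol or less is the move of eight gaps in ten; 337 of the pairs have a gap that is called at M06-2X/def2-TZVP: at ωB97M-V/def2-TZVP the order is kept in 320 of these, turned round in none and too close to call in 17; this pair is among those counted.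

If a further pair of this class is in question, the gap at ωB97M-V/def2-TZVP is usually found within 0.4 kcal/mol of the gap at M06-2X/def2-TZVP; the barriers themselves move somewhat further: 0.3 kcal/mol in the median against 0.2 kcal/mol, less than twice as far; none of these numbers says how accurate either level is.

The gap of this pair moves by 0.5 kcal/mol, which lies beyond the 0.4 kcal/mol that covers eight cases of ten; the order of the two holds, with the 2-furyl member the lower at M06-2X/def2-TZVP as at ωB97M-V/def2-TZVP.

How often such an estimate holds was counted on some computed cases of the class; for further cases it may hold less often.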